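`O=[N+]([O-])c1cccc([C@:5]2(C(F)(F)F)[CH2:1][C:9](=O)[O:3]2)c1`

Two groups sit on C5 of `O=[N+]([O-])c1cccc([C@:5]2(C(F)(F)F)[CH2:1][C:9](=O)[O:3]2)c1`: a trifluoromethyl group and a phenyl ring that bears a nitro group in the meta position. The phenyl ring is attached directly to C5, and the nitro group is drawn with a positive nitrogen and a negative oxygen. C5 is a stereocentre as drawn, with four different substituents, and it is one corner of a four-membered cyclic ester. Its neighbours in that ring are the ring oxygen O3 and the methylene carbon C1, which carries two hydrogens and no other group. The fourth ring atom, C9, is the carbonyl carbon, bonded to C1 and O3 and bearing the exocyclic oxygen. The reaction as drawn takes one molecule into two, in a single step, by opening the ring at two of its four bonds: C1-C9 breaks and C5-O3 breaks. O3-C9 rises to a double bond, and C9, now bonded to two oxygens and to no carbon, leaves as carbon dioxide, `O=[C:9]=[O:3]`. C1-C5 rises to a double bond, which makes the alkene `[CH2:1]=[C:5](c1cccc([N+](=O)[O-])c1)C(F)(F)F`, with C1 as its methylene end. This reaction's class has a card (the numbers of one class's reactions, counted together), which rests on 33 reactions of our own computing; each is, as drawn, a loss of carbon dioxide from a beta-lactone ([2+2] cycloreversion to an alkene); without exception they start from a 4,4-disubstituted, 3-substituted, 4-substituted or 3,3,4-trisubstituted beta-lactone. A barrier counts from the minimum at the reactant end of the path; all energies are electronic, at ωB97M-V/def2-TZVP//B3LYP-D3(BJ)/def2-SVP in the gas phase. The card's barriers have a median of 41.7 kcal/mol; eight of ten lie between 34.9 kcal/mol and 47.1 kcal/mol. For a member left out, the estimate by the others' median lies 3.9 kcal/mol from its calculated barrier on the mean; it comes within two kcal/mol for 21% of the members. Left out in its turn, this reaction is given 41.4 kcal/mol. Calculated, this reaction's barrier is 47.0 kcal/mol. The range of eight in ten of the card's barriers has this one at its upper edge, within 0.1 kcal/mol of that end. The estimate is 5.6 kcal/mol too low; this miss is larger than the card's mean error, 3.9 kcal/mol. At the saddle point, C1-C9 spans 1.68 Å to 1.75 Å over the card's middle eight tenths, is estimated at 1.73 Å and calculated at 1.75 Å; C5-O3 spans 2.19 Å to 2.30 Å over the card's middle eight tenths, is estimated at 2.23 Å and calculated at 2.20 Å.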